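`C[C:8]#[N+:2][S-:9].c1coc([C:1]#[N:6])n1`

The methyl group sits on C8, the carbon end of the nitrile sulfide, and the chain runs from C8 through N2, which bears a formal positive charge, to the terminal S9, which bears a formal negative charge. In the other partner, C1 is the carbon of a cyano group attached to an oxazole ring, at the ring carbon that stands between the ring oxygen and the ring nitrogen; N6 is the terminal nitrogen of that cyano group. The step as drawn is `C[C:8]#[N+:2][S-:9].c1coc([C:1]#[N:6])n1>>C[c:8]1[n:2][s:9][c:1](-c2ncco2)[n:6]1`. The step drawn here, read from left to right, is a 1,3-dipolar cycloaddition of a nitrile sulfide to a nitrile. Two bonds form, C8-N6 and S9-C1, so the carbon bearing the methyl group meets the cyano nitrogen and the sulfur meets the cyano carbon. A five-membered ring closes from C8, N2, S9, C1 and N6, and the oxazole ring stays attached to C1 as a substituent.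

How high is the saddle point between the two partners and this ring? In which kind of energy is that height stated, and from which starting point is it counted? What follows is electronic energy at ωB97M-V/def2-TZVP on geometries from B3LYP-D3(BJ)/def2-SVP in the gas phase wherever nothing else is named, with each barrier counted from the separated molecules. On that count the calculation gives a barrier of 3.7 kcal/mol in electronic energy above the separated molecules at ωB97M-V/def2-TZVP//B3LYP-D3(BJ)/def2-SVP in the gas phase. Each further kind of energy places the same saddle point at a height of its own. Zero-point energy comes in next, with a barrier of 4.5 kcal/mol in electronic energy with zero-point energy above the separated molecules at ωB97M-V/def2-TZVP//B3LYP-D3(BJ)/def2-SVP in the gas phase. Enthalpy stands beside it, with a barrier of 4.2 kcal/mol in enthalpy above the separated molecules at ωB97M-V/def2-TZVP//B3LYP-D3(BJ)/def2-SVP in the gas phase.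

The free energy of activation is the difference in Gibbs free energy between the transition state and the reactants in their standard state, the quantity that enters the rate constant of transition state theory. The harmonic treatment yields a barrier of 15.4 kcal/mol in free energy (harmonic, 1 atm) above the separated molecules at ωB97M-V/def2-TZVP//B3LYP-D3(BJ)/def2-SVP in the gas phase. As a shift, going from electronic energy to free energy (harmonic, 1 atm) at B3LYP-D3(BJ)/def2-SVP in the gas phase raises the barrier, counted from the separated molecules, by 11.7 kcal/mol. The low modes treated after Grimme give a barrier of 16.3 kcal/mol in free energy (low modes after Grimme, 1 atm) above the separated molecules at ωB97M-V/def2-TZVP//B3LYP-D3(BJ)/def2-SVP in the gas phase. The standard state is the remaining setting. The harmonic treatment there comes to a barrier of 13.5 kcal/mol in free energy (harmonic, 1 M) above the separated molecules at ωB97M-V/def2-TZVP//B3LYP-D3(BJ)/def2-SVP in the gas phase. The treatment of low modes after Grimme comes to a barrier of 14.5 kcal/mol in free energy (low modes after Grimme, 1 M) above the separated molecules at ωB97M-V/def2-TZVP//B3LYP-D3(BJ)/def2-SVP in the gas phase.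

Every barrier so far starts from the separated molecules. The minimum at the reactant end of the path is the complex of the two partners, and it offers a second zero. The step then has a barrier of 11.4 kcal/mol in electronic energy above the complex of the two partners at ωB97M-V/def2-TZVP//B3LYP-D3(BJ)/def2-SVP in the gas phase. The same zero gives a barrier of 13.1 kcal/mol in free energy (low modes after Grimme, 1 M) above the complex of the two partners at ωB97M-V/def2-TZVP//B3LYP-D3(BJ)/def2-SVP in the gas phase.

The step has a reaction energy in electronic energy between the minima at the two ends of the path at B3LYP-D3(BJ)/def2-SVP in the gas phase that comes to -48.2 kcal/mol. The path also has a reaction energy in electronic energy between the minima at the two ends of the path at ωB97M-V/def2-TZVP//B3LYP-D3(BJ)/def2-SVP in the gas phase that comes to -54.6 kcal/mol.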